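The drawn reaction, `C[CH:2]([CH3:6])[S@@:3](C)=[N:5]C(=O)c1ccco1>>C[CH:2]=[CH2:6].C[S:3][NH:5]C(=O)c1ccco1`, has on its left a sulfur S3 that carries a methyl group, the secondary carbon C2 and a double bond to N5. N5 bears the furoyl group. C2 carries a methyl group and the methyl carbon C6, and C6 holds H6. On the right, C2 and C6 belong to the alkene, while N5 carries the former H6 and stays bonded to S3, which keeps its methyl group. As drawn, H6-N5 forms, H6-C6 breaks and C2-S3 breaks, and C6-C2 rises to a double bond while S3-N5 drops to a single bond.

The step drawn here, read from left to right, is a syn elimination of a sulfilimine over five centres, the nitrogen taking the beta hydrogen, giving an alkene and a sulfenamide.

The forecaster reasoned that the sulfur-nitrogen bond would be polar with N5 already partly negative, and that the secondary carbon C2 could carry some positive character. It judged that the furoyl group would make N5 a weaker proton acceptor and raise the barrier somewhat, but that the same group should help the emerging sulfenamide. The forecaster inferred its value for the barrier by weighing these effects. It reasoned that C2-S3 would loosen before H6-C6, since C2 could tolerate a partial cation while H6 would still be bonded to C6. The transfer of H6 was expected to catch up as the double bond between C2 and C6 would form. The transition state should be central, and the forecaster concluded that a single transition state with no intermediate would make the path run in one stage.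

The path can now be followed from the reactant end. Here the level is B3LYP-D3(BJ)/def2-SVP in the gas phase, energies are told in electronic energy and a barrier is measured from the minimum at the reactant end of the path, save where something else is named. Bond orders are Wiberg bond orders in the IAO basis.

Where does the transition state lie? 62% of the stretch of the path in which the bonds change lies before the transition state. The atoms to look at there are H6, C6 and N5, along with C2 and S3: 62% into the stretch of the path in which the bonds change, the electronic energy at B3LYP-D3(BJ)/def2-SVP in the gas phase stands at 21.4 kcal/mol above the minimum at the reactant end of the path; H6-N5 is 1.45 Å long (bond order 0.33), H6-C6 is 1.26 Å long (0.56), C2-S3 is 2.46 Å long (0.43).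

How high is this saddle point? The calculation gives a barrier of 33.7 kcal/mol at ωB97M-V/def2-TZVP//B3LYP-D3(BJ)/def2-SVP in the gas phase, in electronic energy, above the minimum at the reactant end of the path. For the path itself it gives a barrier of 21.4 kcal/mol at B3LYP-D3(BJ)/def2-SVP in the gas phase, in electronic energy, above the minimum at the reactant end of the path. The blind forecast of 26.0 kcal/mol for the barrier in electronic energy above the minimum at the reactant end of the path at B3LYP-D3(BJ)/def2-SVP in the gas phase turned out 4.6 kcal/mol too high.

On the position of the saddle point, the blind forecast that the transition state would be central holds: the three forming and breaking bonds have made 44% of their change in bond order at the transition state, on average: by that measure (under 40% early, over 60% late) it is central; where it lies on the way, in per cent of the stretch, is another measure.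

Do the two bonds to H6 change together or one after the other? Along the path H6-C6 and H6-N5 change together. Regarding the sequence of the carbon-sulfur bond and H6-C6, the blind forecast that C2-S3 would change before H6-C6 along the path has the numbers leaning in its favour: the bond orders at the transition state put C2-S3 ahead, though the lead is not large enough on every measure for a firm call. The forecast that the path would run in one stage holds: along the path the bonds change in one stage.

Past the saddle point, H6 and C2 are again the atoms to look at: 99% into the stretch of the path in which the bonds change, the electronic energy at B3LYP-D3(BJ)/def2-SVP in the gas phase stands at 1.3 kcal/mol below the minimum at the reactant end of the path; H6-N5 is 1.03 Å long (bond order 0.83), H6-C6 is 1.95 Å long (0.05), C2-S3 is 2.75 Å long (0.07). At 99% of that stretch the path is not yet at its end: the energy there lies 9.2 kcal/mol above the minimum at the product end of the path. The step has a reaction energy of -10.5 kcal/mol at B3LYP-D3(BJ)/def2-SVP in the gas phase, in electronic energy, between the minima at the two ends of the path.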